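`CS(=O)(=O)[N:8]=[N+:1]=[N-:3].CO[CH:5]=[CH2:6]`

Start with a ring of five atoms, the ring in which the bonds change: N8, N1 and N3 from one molecule, C5 and C6 from the other. Where do these atoms come from? Here are the two molecules, `CS(=O)(=O)[N:8]=[N+:1]=[N-:3]` and `CO[CH:5]=[CH2:6]`, with their reacting atoms labelled. In the azide, N8 carries the methanesulfonyl group, N1 is the middle nitrogen of the chain and N3 is the bare terminal nitrogen. In the alkene, C5 carries the methoxy group and C6 is the methylene end.

Now look at the fork. The nitrogen chain has two ends and the double bond has two ends, so you can pair them in two ways. You can join N8 to C5 and N3 to C6, which is the substituted carbon at substituted nitrogen path: `CS(=O)(=O)[N:8]=[N+:1]=[N-:3].CO[CH:5]=[CH2:6]>>CO[C@@H:5]1[N:8](S(C)(=O)=O)[N:1]=[N:3][CH2:6]1`. Here N8-C5 forms and N3-C6 forms, and the product is `CO[C@H:5]1[CH2:6][N:3]=[N:1][N:8]1S(C)(=O)=O`. Or you can cross the pairing, N8 to C6 and N3 to C5, which is the substituted carbon at terminal nitrogen path: `CS(=O)(=O)[N:8]=[N+:1]=[N-:3].CO[CH:5]=[CH2:6]>>CO[C@@H:5]1[N:3]=[N:1][N:8](S(C)(=O)=O)[CH2:6]1`. There N8-C6 forms and N3-C5 forms, and the product is `CO[C@H]1CN(S(C)(=O)=O)N=N1`.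

What do the two paths share? Each is one step in which two bonds form, and in each the carbon-carbon double bond drops to a single bond, as does the N8-N1 double bond. Each product holds a ring of five atoms, with three nitrogens in a row and the methanesulfonyl group on a nitrogen at the end of that row. Where do they differ? In the carbon that ends up on N8: C5 on the one path, C6 on the other.

That leaves you with three questions. How far has each new bond come at each transition state? How high is each barrier? Which of the two new bonds has come further, and on which path?

One term for what comes next: by bond order is meant the Wiberg bond order in the IAO basis, at B3LYP-D3(BJ)/def2-SVP.

Take the substituted carbon at substituted nitrogen path. Its saddle point shows N8-C5 at 2.39 Å and N3-C6 at 2.03 Å at the transition state of the substituted carbon at substituted nitrogen path. How far have these two bonds come? N8-C5 has covered 19% of the way to its product bond order, and N3-C6 has covered 43% of the way to its product bond order.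

Turn now to the crossed pairing, the substituted carbon at terminal nitrogen path. In its optimised structure you find N8-C6 at 2.11 Å and N3-C5 at 2.24 Å at the transition state of the substituted carbon at terminal nitrogen path. And the progress of these bonds? N8-C6 has covered 36% of the way to its product bond order, and N3-C5 has covered 34% of the way to its product bond order.

You have both structures, so you can now put energies on them. Unless something else is named, barriers are counted from the separated molecules and given in electronic energy, in the gas phase, at ωB97M-V/def2-TZVP//B3LYP-D3(BJ)/def2-SVP. What does the calculation give for the two barriers? Going from the substituted carbon at substituted nitrogen path to the substituted carbon at terminal nitrogen path raises the barrier in electronic energy above the separated molecules at ωB97M-V/def2-TZVP//B3LYP-D3(BJ)/def2-SVP in the gas phase by 8.1 kcal/mol, from 15.6 kcal/mol to 23.7 kcal/mol. Here is the verdict on the fork: the substituted carbon at substituted nitrogen path is favoured over the substituted carbon at terminal nitrogen path, of the paths computed.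

What sets the two transition states apart? Go through the new bonds one path at a time. Which of the pair has come further on the substituted carbon at substituted nitrogen path? At the transition state of the substituted carbon at substituted nitrogen path, N3-C6 is further along than N8-C5. Ask the same of the crossed pairing: at the transition state of the substituted carbon at terminal nitrogen path, N8-C6 and N3-C5 are about equally far along. And where along the reaction do the two saddle points stand? The transition state is early in both paths.

Now go to the far end of each path, the two products. The reaction energy in electronic energy between the separate, relaxed molecules of the two sides at ωB97M-V/def2-TZVP//B3LYP-D3(BJ)/def2-SVP in the gas phase on the substituted carbon at substituted nitrogen path, -30.5 kcal/mol, is lower than that on the substituted carbon at terminal nitrogen path, -27.5 kcal/mol.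

And the barriers with the method that produced the geometries? The barrier in electronic energy above the separated molecules at B3LYP-D3(BJ)/def2-SVP in the gas phase on the substituted carbon at substituted nitrogen path, 8.2 kcal/mol, is lower than that on the substituted carbon at terminal nitrogen path, 16.8 kcal/mol.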